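Notes to self on the acyl shift with ring closure. What the forecaster could see: the two drawn structures, the list of bonds that change, the method and the medium. What it could not see: any length, any bond order, any energy from the calculation.

The structures are `C[C:4](=O)[CH2:2]C=[C:8]=[C:3](C)C` going to `C[C:4](=O)[C:3](C)(C)[C:8]1=C[CH2:2]1`. In the reactant the methylene carbon C2 carries the acetyl carbon C4 and sits next to an allene whose middle carbon is C8 and whose dimethyl end is C3. In the product the acetyl group stands on C3, and C2 is part of a three-membered ring with C8. Reading off the drawings: C2-C4 breaks, C4-C3 forms, C2-C8 forms. The reacting atoms C2, C4, C3 and C8 make a ring of four atoms at the saddle point.

Now the forecast, retold briefly. The forecaster pictured the acetyl group being handed across the allene while the ring closes. The forecaster reasoned that the two methyl groups on C3 would make a packed quaternary carbon, so the new bond from C4 to C3 should still be long at the saddle point. It thought the closing contact between C2 and C8 would be the shorter of the two new bonds. The forecaster argued that a cyclopropene product should cost a good deal of energy, so the step should run against the energy. The forecaster inferred that the saddle point should therefore lie near the product, with the ring closure far gone. The forecaster assumed that the carbonyl group would steady whatever character develops on C4 as its old bond stretches, so the barrier was expected to be high but still passable.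

On to the geometry. For the ring-closing contact the optimised saddle point has C2-C8 at 2.00 Å at the transition state. The forecast of 1.95 Å for C2-C8 came out 0.05 Å too short, which counts as a hit. For reference, the finished ring bond is C2-C8 at 1.51 Å at the product end of the path.

The acyl landing comes next, and here the structure shows C4-C3 at 1.81 Å at the transition state. On this distance, the forecast of 2.25 Å for C4-C3 came out 0.44 Å too long. Side by side, C2-C8 at the transition state, 2.00 Å, is longer than C4-C3, 1.81 Å. The guess that C2-C8 would be the shorter new bond does not hold. The departing bond starts with C2-C4 at 1.53 Å at the reactant end of the path and reaches C2-C4 at 2.09 Å at the transition state.

How far has each bond come? A convention to keep in mind for what comes now: the bond orders are of Wiberg's kind, in the IAO basis and the charges are IAO charges, at B3LYP-D3(BJ)/def2-SVP. For the ring closure, C2-C8 has made 29% of its change in bond order at the transition state. For the acyl attachment, C4-C3 has made 62% of its change in bond order, and for the bond being given up, C2-C4 has made 54% of its change in bond order. The fourth bond of the set has a bond order of 1.22 for C3-C8. Over the whole set, the three forming and breaking bonds have made 49% of their change in bond order on average. Where the saddle point sits on the path: the blind forecast that the transition state would be late does not hold: the transition state is central. Also worth noting for later: the path runs in one stage.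

Charges, each atom against its own starting value. C8 goes from a charge of -0.03 e on C8 at the reactant end of the path to a charge of 0.12 e on C8 at the transition state. C4 goes from a charge of 0.40 e on C4 at the reactant end of the path to a charge of 0.36 e on C4 at the transition state.

Energies close these notes. The convention: barriers are counted from the minimum at the reactant end of the path; unless something else is named they are given in electronic energy, in the gas phase, at M06-2X/def2-TZVP//B3LYP-D3(BJ)/def2-SVP. Between the two ends, the computed path has a reaction energy of 18.0 kcal/mol in electronic energy between the minima at the two ends of the path at M06-2X/def2-TZVP//B3LYP-D3(BJ)/def2-SVP in the gas phase. The climb to the saddle point comes out as a 78.7 kcal/mol barrier in electronic energy above the minimum at the reactant end of the path at M06-2X/def2-TZVP//B3LYP-D3(BJ)/def2-SVP in the gas phase. As for the height, the blind forecast of 55.0 kcal/mol for the barrier in electronic energy above the minimum at the reactant end of the path at M06-2X/def2-TZVP//B3LYP-D3(BJ)/def2-SVP in the gas phase came out 23.7 kcal/mol too low.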